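Which bonds have to be made and broken in `O=[C:8]=[CH2:3].C1C[CH:6]=[CH:4]O1>>O=[C:8]1[CH2:3][C@H:4]2OCC[C@@H:6]12`, and what is the barrier of this step? As drawn, from left to right, this step is a [2+2] cycloaddition of a ketene with an alkene to a cyclobutanone. Two bonds have to be made, C3-C4 and C8-C6, and no bond breaks as drawn. C3-C8 drops to a single bond, and C6-C4 drops to a single bond. Each new bond joins one carbon of the ketene to one carbon of the alkene: C3 pairs with C4, and C8 pairs with C6. The carbon-oxygen double bond at C8 is drawn on both sides of the reaction. The ketene `[CH2:3]=[C:8]=O` is a chain of three heavy atoms: the methylene carbon C3, the central carbon C8 and a terminal oxygen. C3 carries two hydrogens, and C8 carries none. The alkene `[CH:6]1=[CH:4]OCC1` is a five-membered ring of four carbons and one oxygen, with its double bond C6-C4 inside the ring. C4 carries one hydrogen and is bonded directly to the ring oxygen. C6 carries one hydrogen and is bonded to a ring methylene group, and a second methylene group links that one to the oxygen. Neither molecule carries any further substituent. The product `O=[C:8]1[CH2:3][C@H:4]2OCC[C@@H:6]12` has a new four-membered ring of C8, C3, C4 and C6, fused along C6-C4 to the intact five-membered ring. In it C8 is a ketone carbon between C3 and C6, C3 is a methylene group between C8 and C4, and C4 and C6, each still with one hydrogen, are stereocentres as drawn. Gas phase, electronic energies, barriers from the separated molecules; the geometries come from B3LYP-D3(BJ)/def2-SVP. This step's barrier is 16.5 kcal/mol at M06-2X/def2-TZVP and 15.7 kcal/mol at ωB97M-V/def2-TZVP: it moves by -0.8 kcal/mol. Over 87 steps of the class, computed alike, that change has a median of +0.1 kcal/mol; its middle eight tenths run from -0.5 kcal/mol to +0.5 kcal/mol: this step lies under the lower end of that span. Between M06-2X/def2-TZVP and ωB97M-V/def2-TZVP the class's median move is small, +0.1 kcal/mol: on a next step of this class computed alike it is the allowance that counts: 0.6 kcal/mol around the barrier at M06-2X/def2-TZVP with the median added, as in eight of ten or more of these steps. For this step the sum is 16.6 kcal/mol and the barrier at ωB97M-V/def2-TZVP 15.7 kcal/mol: 0.9 kcal/mol apart, outside the allowance; with nothing added the two barriers lie 0.8 kcal/mol apart; this step is itself among the 87 steps counted.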